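The reaction starts from two molecules, `C/[C:4](c1ccc(C#N)cc1)=[S+:9]\[O-:5]` and `C[C:3]#[C:8]Br`. In the first, C4 carries a methyl group and a 4-cyanophenyl ring and is double-bonded to S9, and S9 bears O5. In the second, the triple bond C8-C3 has a bromine on C8 and a methyl group on C3. The step as drawn is `C/[C:4](c1ccc(C#N)cc1)=[S+:9]\[O-:5].C[C:3]#[C:8]Br>>C[C@:4]1(c2ccc(C#N)cc2)[S:9][O:5][C:3](C)=[C:8]1Br`. C4-C8 and O5-C3 are the new bonds, and they close a five-membered ring of C4, S9, O5, C3 and C8. C4-S9 drops to a single bond, and C8-C3 drops to a double bond.

The second member is built from `C/[C:4](=[S+:9]\[O-:5])c1c(F)c(F)c(F)c(F)c1F` and the same alkyne. The one change is the aryl group on C4, an atom at one end of the new bond C4-C8. In the 4-cyanophenyl ring, the cyano group stands opposite the ring carbon bonded to C4. In the pentafluorophenyl ring, fluorines occupy all five free positions, two of them next to that ring carbon.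

The forecaster reasoned that the alkyne would be the fairly electron-rich partner and that the other molecule would take the electrophilic role. Electron-poor aryl groups on C4 should then lower the barrier by lowering the energy of the accepting orbital. The forecaster argued that the 4-cyanophenyl ring would withdraw mainly by conjugation, and that this conjugation would need the ring to lie flat with the carbon-sulfur double bond. As C4 pyramidalized, that ring was expected to lose part of this stabilization. The forecaster assumed that the pentafluorophenyl ring would withdraw inductively through its five fluorines. Its ortho fluorines were expected to twist it out of conjugation already in the reactant, and it should then largely escape that penalty. The forecaster expected those same fluorines to work the other way near the bromine on C8 and the methyl on C4. The forecaster concluded that the pentafluorophenyl member would have the lower barrier, and it also guessed the size of the gap.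

Energies are given in electronic energy at ωB97M-V/def2-TZVP//B3LYP-D3(BJ)/def2-SVP in the gas phase, unless something else is named, and a barrier is counted from the separated molecules. On the order of the two barriers, the blind forecast that the pentafluorophenyl member would have the lower barrier does not hold: the barrier in electronic energy above the separated molecules at ωB97M-V/def2-TZVP//B3LYP-D3(BJ)/def2-SVP in the gas phase for the 4-cyanophenyl member, 20.0 kcal/mol, is lower than that for the pentafluorophenyl member, 21.8 kcal/mol. Between the two members, the barrier in electronic energy above the separated molecules at ωB97M-V/def2-TZVP//B3LYP-D3(BJ)/def2-SVP in the gas phase of the 4-cyanophenyl member lies 1.8 kcal/mol below that of the pentafluorophenyl member. The blind forecast of 1.5 kcal/mol for the gap by which the pentafluorophenyl member would lie below the other, both barriers taken in electronic energy above the separated molecules at ωB97M-V/def2-TZVP//B3LYP-D3(BJ)/def2-SVP in the gas phase, came out 3.3 kcal/mol too large.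

Attention now goes to the transition state of each member, where the reacting atoms form a ring of five. The bond to ask about is C4-C8, at the carbon that carries the changed ring, and then O5-C3, the other new bond. Bond orders are Wiberg bond orders in the IAO basis, at B3LYP-D3(BJ)/def2-SVP. Side by side, the two members are about the same in the C4-C8 distance, the O5-C3 distance, the mean share of their change in bond order that the two forming bonds have made and the synchronicity, all at the transition state. On the position along the path, the transition state is early in both members. At the end of the step, the reaction energy in electronic energy between the separate, relaxed molecules of the two sides at ωB97M-V/def2-TZVP//B3LYP-D3(BJ)/def2-SVP in the gas phase for the 4-cyanophenyl member, -54.8 kcal/mol, is lower than that for the pentafluorophenyl member, -53.6 kcal/mol. A second pair of barriers closes the comparison: the barrier in electronic energy above the separated molecules at B3LYP-D3(BJ)/def2-SVP in the gas phase for the pentafluorophenyl member, 11.8 kcal/mol, is higher than that for the 4-cyanophenyl member, 10.6 kcal/mol.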